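Problem: for `[H]/N=C1\C[N:8]=[CH:7]N1>>[H]/N=C1\C[NH+:8]=[C-:7]N1`, how high is the barrier, and what are the lengths of the forming and the breaking bond to hydrogen at the transition state? On the convention of the answer, what follows is electronic energy with zero-point energy at ωB97X-D3/def2-TZVP in the gas phase wherever nothing else is named, with each barrier counted from the reactant as the data set optimised it. The energies at ωB97X-D3/def2-TZVP are those of the data set of Grambow, Pattanaik and Green; the set checked that the motion of the imaginary mode fits the bonds that change and reports no path followed down from the saddle point; bond orders, charges and any energy named at B3LYP-D3(BJ)/def2-SVP are ours, on the data set's geometries.

Solution. Read the two drawn structures side by side. The reactant is a five-membered ring in which C7 stands between two nitrogen atoms. C7 is drawn with a double bond to N8, a single bond to the ring nitrogen that bears a hydrogen, and one hydrogen of its own, H7. In the product the same ring is intact, but the former H7 stands on N8, which now has a formal positive charge, and C7 has no hydrogen and a formal negative charge. The exocyclic imine group and the methylene group are drawn alike on both sides. So two bonds change as drawn: C7-H7 breaks and N8-H7 forms. The two heavy atoms are neighbours, so H7, C7 and N8 make up a ring of three atoms at the saddle point.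

Where does H7 stand between its two partners at the saddle point? The bond to carbon is the reference: the calculation gives C7-H7 at 1.08 Å in the reactant as the data set optimised it. For the saddle point it gives lengths of 1.29 Å for N8-H7 and 1.26 Å for C7-H7 at the transition state. The new bond can be held against its final value, N8-H7 at 1.00 Å in the product as the data set optimised it. The motion at the saddle point has a single imaginary frequency of 1695i cm-1.

How far has each bond changed in bond order? For the terms, by bond order is meant the Wiberg bond order in the IAO basis, by charge the IAO charge, at B3LYP-D3(BJ)/def2-SVP on the data set's geometries. On the two bonds to hydrogen: N8-H7 has made 41% of its change in bond order at the transition state, and C7-H7 has made 45% of its change in bond order. What kind of transition state is this? By the calculation, this is a central transition state. What of the bond between the two heavy atoms, drawn double on both sides? There the calculation gives an N8-C7 bond order of 1.59 at the transition state.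

Does charge build up on the carbon that gives up its hydrogen? The calculation puts 0.11 e on C7 in the reactant as the data set optimised it, and then -0.08 e on C7 at the transition state.

How high is the climb? The calculation gives a 66.7 kcal/mol barrier in electronic energy with zero-point energy at ωB97X-D3/def2-TZVP in the gas phase (above the reactant as the data set optimised it). Where does the product stand in energy? It gives a reaction energy of 21.7 kcal/mol in electronic energy with zero-point energy at ωB97X-D3/def2-TZVP in the gas phase (between the two sides as the data set optimised them). For the way back, that leaves a reverse barrier of 45.0 kcal/mol in electronic energy with zero-point energy at ωB97X-D3/def2-TZVP in the gas phase (above the product as the data set optimised it).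

In short: a barrier of 66.7 kcal/mol in electronic energy with zero-point energy at ωB97X-D3/def2-TZVP in the gas phase (above the reactant as the data set optimised it); N8-H7 at 1.29 Å and C7-H7 at 1.26 Å at the transition state.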